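`C[SiH:5](C)[CH2:7][C:4](c1c(F)c(F)c(F)c(F)c1F)=[O:2]>>C[SiH:5](C)[O:2][C:4](c1c(F)c(F)c(F)c(F)c1F)=[CH2:7]` and `C[SiH:5](C)[CH2:7][C:4](c1cc(F)cc(F)c1)=[O:2]>>C[SiH:5](C)[O:2][C:4](c1cc(F)cc(F)c1)=[CH2:7]`.

The pair shown is made of two reactions of a single class: from left to right as drawn, a 1,3-shift of a silyl group from carbon to oxygen each time.

The single change between the two structures is the group on C4: a pentafluorophenyl ring in the pentafluorophenyl member, a 3,5-difluorophenyl ring in the 3,5-difluorophenyl member. The left-hand side of each reaction is a ketone: C4 carries the ring and a double bond to O2, and its third neighbour is the methylene carbon C7, which is bonded to the dimethylsilyl silicon Si5. The right-hand side is a silyl enol ether: Si5 is bonded to O2, O2 to C4, and C7 is a methylene end. In both members, Si5-O2 forms and Si5-C7 breaks; C7-C4 rises to a double bond and C4-O2 drops to a single bond. The changed group stands directly on C4 on both sides, and C4 is an atom whose bonds change. On the left-hand side the ring is linked to Si5 through C4 and C7, on the right-hand side through C4 and O2. Within the ring, the positions that differ are the two carbons next to the one bound to C4 and the carbon opposite it: each bears fluorine in the pentafluorophenyl member and hydrogen in the 3,5-difluorophenyl member. The two neighbouring carbons lie two bonds from C4, the opposite carbon four.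

Reaction energies are ranked with their signs, the more negative being the lower, and not ranked at 1.0 kcal/mol or less apart; structures are not part of the comparison: reactants and products are the gas-phase ones in both media; neither the kind of energy nor the level changes: each number is an electronic reaction energy at B3LYP-D3(BJ)/def2-SVP; a reaction energy is, for both members, the difference between the reactant and the product, each at its lowest located minimum, left-hand side subtracted from right-hand side. The pentafluorophenyl member has a reaction energy of -8.5 kcal/mol in the gas phase, the 3,5-difluorophenyl member one of -7.3 kcal/mol; the pentafluorophenyl member's reaction energy is the lower of the two, by 1.2 kcal/mol. The pentafluorophenyl member's reaction energy in a conductor-like polarizable continuum model of toluene amounts to -7.4 kcal/mol, the 3,5-difluorophenyl member's to -6.3 kcal/mol: a difference of 1.1 kcal/mol, and the pentafluorophenyl member lies lower. The difference, the 3,5-difluorophenyl member's reaction energy less the pentafluorophenyl member's, is itself a reaction energy: that of a formal exchange, the 3,5-difluorophenyl member's reaction run forwards and the pentafluorophenyl member's run backwards. From the gas phase to the conductor-like model of toluene, +1.1 kcal/mol is the shift of the pentafluorophenyl member's reaction energy and +1.0 kcal/mol that of the 3,5-difluorophenyl member's; the difference was +1.2 kcal/mol and becomes +1.1 kcal/mol: a change of 0.1 kcal/mol. The count for this class covers 196 pairs built from 185 reactions: 0.2 kcal/mol is the median size of a difference's change, 1.0 kcal/mol that of a reaction energy's shift; in eight pairs out of ten the change is 0.4 kcal/mol or less; a lower member is named in the gas phase in 145 pairs; in the conductor-like model of toluene that member stays lower in 143, gives way in none, and the call is too close in 2; this pair was itself counted. On a further pair from this class, the difference in the conductor-like model of toluene can be put equal to the one in the gas phase, a rule that is off by 0.4 kcal/mol or less eight times out of ten; the lower member stays the lower in 143 of 145 pairs that can be ranked; one reaction energy alone shifts by 1.0 kcal/mol in the median, at least double the 0.2 kcal/mol of a difference; the 0.4 kcal/mol reflects how the differences scatter, not how accurate the continuum model is. For this pair the rule is off by 0.1 kcal/mol, a miss within the 0.4 kcal/mol that covers eight pairs in ten; the ranking is the same both times: the pentafluorophenyl member lies lower in the gas phase and in the conductor-like model of toluene.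

How often such an estimate holds was counted on some computed cases of the class; for further cases it may hold less often.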